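How far along its path does the saddle point lie in this step, `C[C@:1]1([N+](=O)[O-])[CH:7]=[CH:3][CH2:2]1>>C/[C:1]([N+](=O)[O-])=[CH:7]\[CH:3]=[CH2:2]`?

Let us start with the bonds, and read them off the labels on the two sides. No pair of atoms that stands apart on the left is joined on the right. No new bond forms. One bond breaks, and that is C1-C2. Three further bonds keep their atoms and change in order. C1-C7 rises to a double bond. C3-C2 rises to a double bond. C7-C3 drops to a single bond. Those four bonds are all that the step touches.

As drawn, from left to right, this step is an electrocyclic ring opening of a cyclobutene.

Now take the two molecules in turn. The reactant is a ring of four carbons, with C1, C7, C3 and C2 in that order around it. Its one double bond lies between C7 and C3, and C2 is a methylene carbon bonded to both C3 and C1. The product is an open chain of the same four carbons, with C1, C7, C3 and C2 in a row. It has double bonds at C1-C7 and C3-C2, with the single bond C7-C3 between them, and C2 is now a methylene end. Reactant and product are isomers: no atom enters or leaves.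

What does the step bear at the reacting atoms? All the substitution sits on C1. That carbon carries a methyl group and a nitro group, whose nitrogen bears a formal positive charge and one of whose oxygens bears a formal negative charge. With the methyl group, the nitro group, C7 and C2 as its four neighbours, C1 is drawn as a stereocentre in the reactant. In the product C1 has three neighbours, and the stereocentre is gone. The other reacting carbons carry hydrogen alone: one each on C7 and C3, two on C2. The bond that breaks thus joins C1, a carbon with no hydrogen, to C2, a methylene carbon. C7 stands next to C1 and carries one hydrogen on both sides of the arrow. The step changes no bond within the nitro group, and none to the methyl group.

Energies are electronic, at B3LYP-D3(BJ)/def2-SVP in the gas phase, counted from the minimum at the reactant end of the path; how far a bond has come means the share made of its change in Wiberg bond order between the path's two ends. The barrier comes to 35.0 kcal/mol, the reaction energy to -10.2 kcal/mol. The saddle point in numbers: C1-C2 2.19 Å (bond order 0.54). At the saddle point the breaking bond has come 48% of its way; its class, 210 steps computed alike, has a median of 45%, with eight of ten from 41% to 49%: this step lies at the upper edge of that span, within a point of its end. Up to a reaction energy of -9.5 kcal/mol, their median, these steps make up the more downhill half, with saddle points at a median of 46%; the other half at 43%: 3 points apart, the more downhill half the further along, but step by step no tie bears it out (a correlation of +0.08 between reaction energy and progress): in this class the two halves do not part clearly; this step is of the more downhill half. Three classes computed alike, in the order of their median reaction energies, each with that median and with the median of how far the bonds have come at its saddle points: 273 steps of the kind a 1,3-dipolar cycloaddition of a nitrile imine to an alkene: -56.0 kcal/mol, 23%; 43 steps of the kind a retro-Diels-Alder loss of an alkene from a bicyclooctadiene to an arene: -10.3 kcal/mol, 50%; this step's own class, 210 steps: -9.5 kcal/mol, 45%. A next step of this step's class has 4 points to allow for around the class's median: eight of ten or more of its steps keep within that.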